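`CC[S:2]([CH2:9][CH3:6])=[N:1]C(=O)c1cccc(Cl)c1`

Bonds to make and break, by label: H6-N1 has to be made, and H6-C6 and C9-S2 have to be broken, all in `CC[S:2]([CH2:9][CH3:6])=[N:1]C(=O)c1cccc(Cl)c1>>[CH2:6]=[CH2:9].CC[S:2][NH:1]C(=O)c1cccc(Cl)c1`. As drawn, from left to right, this step is a syn elimination of a sulfilimine over five centres, the nitrogen taking the beta hydrogen, giving an alkene and a sulfenamide.

Left side: one molecule, `CC[S:2]([CH2:9][CH3:6])=[N:1]C(=O)c1cccc(Cl)c1`, a sulfilimine. Its sulfur, S2, carries two ethyl groups and is drawn with a double bond to N1. One of those ethyl groups takes part: C9 is its methylene carbon, bonded to S2, and C6 is its methyl carbon, bearing H6 and two further hydrogens. N1 carries an acyl group, a benzoyl unit with chlorine at the meta position of the benzene ring.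

Right side: two separate molecules. `[CH2:6]=[CH2:9]` is ethene, built from C6 and C9 alone. `CC[S:2][NH:1]C(=O)c1cccc(Cl)c1` is the sulfenamide, which holds S2, N1, H6, the remaining ethyl group and the acyl group.

Now bond by bond. H6-N1 forms, giving the nitrogen a hydrogen that it lacks in the reactant. H6-C6 breaks, leaving C6 as a methylene end. C9-S2 breaks, and this is the link whose loss separates the two product molecules. C6-C9 rises to a double bond. The sulfur-nitrogen bond, double as drawn in the reactant, is single as drawn in the sulfenamide.

The class is one in which one molecule becomes two; energies, geometries and harmonic frequencies alike come from B3LYP-D3(BJ)/def2-SVP, gas phase; for both reaction energies the reactant side's energy is taken off the product side's: a difference between the separate, relaxed molecules of the two sides; 298.15 K, every species an ideal gas at 1 atm; the entropy term means minus the temperature times the entropy of the product side less that of the reactant side, so lost entropy shows as a plus. This step has an electronic reaction energy of 2.5 kcal/mol; in free energy it stands at -11.1 kcal/mol: a correction of -13.6 kcal/mol. By itself the entropy term is -11.7 kcal/mol: each of the two products has translation and rotation of its own, where the one reactant had a single share; beside the entropy term stands -1.9 kcal/mol of zero-point energy and thermal enthalpy. Across all classes, over 8,900 computed steps in which one molecule becomes two (none larger than 27 non-hydrogen atoms), the median of the corrections is -15.2 kcal/mol and four in five fall between -17.1 kcal/mol and -13.4 kcal/mol; for a step whose class is not counted, that gives the rule by the count of molecules: electronic reaction energy less 15.2 kcal/mol, margin 1.9 kcal/mol. That margin comes from the steps counted, most of which lose a small molecule, and does not hold for every class: many steps that split a molecule take off about 18 kcal/mol. Taken by itself, this class has 95 counted steps with a median correction of -13.7 kcal/mol, and -15.0 kcal/mol to -13.3 kcal/mol holds four in five; this step's own correction lies inside that range. To estimate the reaction energy in free energy of a further step of this class, take 13.7 kcal/mol off its electronic reaction energy and allow a margin of 1.3 kcal/mol, that range's farthest reach from its median, which covers at least four in five of the counted steps; both margins are on the correction between the two kinds of energy, neither on the level's own error. The rule by the count of molecules, worked on this step, gives -12.7 kcal/mol where the calculation has -11.1 kcal/mol: 1.6 kcal/mol apart, inside that rule's margin of 1.9 kcal/mol. With the class's median instead, 2.5 kcal/mol less 13.7 kcal/mol makes -11.2 kcal/mol, 0.1 kcal/mol away from the computed -11.1 kcal/mol, inside the class's margin of 1.3 kcal/mol; the nearer estimate is the class's.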